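What comes apart in this step, and what does each atom around the break carry?

Read the groups off the drawing, `N#C[C:11]1=[C:8](C#N)[C@H:6]2[CH2:7][CH2:1][C@@H:3]1[CH:2]=[C:9]2C(=O)C(F)(F)F>>N#C[c:11]1[c:8](C#N)[cH:6][c:9](C(=O)C(F)(F)F)[cH:2][cH:3]1.[CH2:7]=[CH2:1]`: C6 and C3 each carry one hydrogen, C7 and C1 are methylene carbons bonded to one another, C8 and C11 each carry a cyano group, C9, next to C6, carries a trifluoroacetyl group, and C2, next to C3, carries one hydrogen.

The step drawn here, read from left to right, is a retro-Diels-Alder loss of an alkene from a bicyclooctadiene to an arene.

On the left stands one molecule, a bicyclic diene. C6 and C3 are its bridgehead carbons, joined by three bridges of two carbons each: C1-C7, a single bond as drawn, and the two double bonds C8-C11 and C2-C9. On the right stand two molecules. One is a benzene ring built from C6, C8, C11, C3, C2 and C9, with cyano groups on the neighbours C8 and C11 and the trifluoroacetyl group on C9, para to the cyano group on C11. The other is ethene, built from C7 and C1.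

Two bonds break: C6-C7 and C3-C1. Each of them links a bridgehead carbon to a methylene carbon. No bond on the product side joins atoms that were unbonded in the reactant. In ethene, C1-C7 rises to a double bond. In the ring, C6-C8, C6-C9, C11-C3 and C3-C2, drawn single in the reactant, each gain double-bond character, and C8-C11 and C2-C9, drawn double there, are bonds of the benzene ring.

The comparison is of electronic energies in the gas phase; each reaction energy is taken between the separate, relaxed molecules of the two sides; one set of geometries, optimised at B3LYP-D3(BJ)/def2-SVP, serves both levels. For this step the calculation gives a reaction energy of 7.9 kcal/mol at B3LYP-D3(BJ)/def2-SVP and of 2.2 kcal/mol at B3LYP-D3(BJ)/def2-TZVP: the reaction energy shifts by -5.7 kcal/mol. For this class (149 counted steps), the median shift is -6.1 kcal/mol, with eight of ten between -6.6 kcal/mol and -5.8 kcal/mol; this step is among those counted and lies over that span. Given a further step of the class, the estimate of the reaction energy at B3LYP-D3(BJ)/def2-TZVP is the value at B3LYP-D3(BJ)/def2-SVP less 6.1 kcal/mol, with a margin of 0.5 kcal/mol (how far the span above reaches from its median); the margin tells how well the one level can stand in for the other in this class, not how accurate either is. Applied to this step, the rule turns 7.9 kcal/mol into 1.8 kcal/mol (less 6.1 kcal/mol); at B3LYP-D3(BJ)/def2-TZVP the calculation gives 2.2 kcal/mol, a gap of 0.4 kcal/mol, inside the margin; since the margin is the span's longer side, a step beyond the end nearer the median can still lie inside it. With the geometries unchanged, a better level, ωB97M-V/def2-TZVP, gives this step a reaction energy of +10.4 kcal/mol.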